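Right, structures. `c1ccc(O[C:1](=[CH2:9])[N-:2][N+:7]#[C:4]c2ccccc2)cc1>>c1ccc(O[C:1]2=[N:2][N:7]=[C:4](c3ccccc3)[CH2:9]2)cc1` is the step in front of me. I read the left side atom by atom. C1 carries a phenoxy group through its oxygen. C1 also carries the methylene end C9 by a double bond, and N2 by a single bond. N2 bears the formal negative charge. N7 sits next to N2 and bears the formal positive charge. C4 is triply bonded to N7 and carries a phenyl ring.

As drawn, from left to right, this step is a 1,5-electrocyclisation of an N-vinyl nitrile imine.

Now the right side. One new bond is drawn: C4-C9 forms. That bond joins the two ends of the chain C9, C1, N2, N7, C4. The drawn product has a five-membered ring. That ring holds two nitrogens and three carbons. The phenoxy group stays on C1 and the phenyl ring stays on C4. C1-C9 is drawn double on the left side and single on the right side. N2-C1 is drawn single on the left side and double on the right side. C4-N7 is drawn triple on the left side and double on the right side. The right side carries no formal charges.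

That is what the drawing tells me. The energies and the place of the transition state it leaves open, and for those I go to the calculation. I commit to one bond to follow along the path: C4-C9. By bond order is meant the Wiberg bond order in the IAO basis. Barriers are counted from the minimum at the reactant end of the path; unless something else is named they are given in electronic energy, in the gas phase, at B3LYP-D3(BJ)/def2-SVP.

C4 and C9 are the atoms to look at. 3% into the stretch of the path in which the bonds change, the electronic energy at B3LYP-D3(BJ)/def2-SVP in the gas phase stands at 12.0 kcal/mol above the minimum at the reactant end of the path; C4-C9 is 2.73 Å long (bond order 0.12).

How high is the barrier? The calculation finds a barrier in electronic energy above the minimum at the reactant end of the path at B3LYP-D3(BJ)/def2-SVP in the gas phase that comes to 15.6 kcal/mol. Beside it, the same path carries a barrier in electronic energy above the minimum at the reactant end of the path at ωB97M-V/def2-TZVP//B3LYP-D3(BJ)/def2-SVP in the gas phase that comes to 12.8 kcal/mol.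

Where does the transition state lie? The transition state comes at 31% of the stretch of the path in which the bonds change. How far has the bond change come there? Judged by how far the bond change has come at the transition state, 26% (under 40% early, over 60% late), the transition state is early; the per cent of the stretch says where it lies on the way, which is another measure.

N2-C1, C4-N7 and C1-C9 are the other bonds on my list. Along the path the bonds change in one stage. At what point is C4-C9 half changed? C4-C9 is half changed at 49% of the stretch of the path in which the bonds change.

Back to C4 and C9, on the other side of the barrier. 97% into the stretch of the path in which the bonds change, the electronic energy at B3LYP-D3(BJ)/def2-SVP in the gas phase stands at 21.8 kcal/mol below the minimum at the reactant end of the path; C4-C9 is 1.67 Å long (bond order 0.95). The point at 97% of that stretch is not the path's end: its energy stands 20.7 kcal/mol above the minimum at the product end of the path. Over the step as drawn, the calculation has a reaction energy of -42.5 kcal/mol in electronic energy between the minima at the two ends of the path at B3LYP-D3(BJ)/def2-SVP in the gas phase. This step's reaction energy is better taken from ωB97M-V/def2-TZVP, which on the same geometries gives -52.0 kcal/mol.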